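`C/[CH:1]=[CH:3]\N.[H]/N=[CH:4]/[O:9]C`

Reading the groups off the drawing: C1 carries a methyl group and C3 an amino group, and these two carbons share one double bond; C4 carries a methoxy group through O9 and is double-bonded to a nitrogen that holds one hydrogen. The reaction as drawn: `C/[CH:1]=[CH:3]\N.[H]/N=[CH:4]/[O:9]C>>[H]/N=[CH:4]/[CH:3](N)[CH:1](C)[O:9]C`. In this step a carbon-carbon bond forms, a carbon-oxygen bond forms, a carbon-oxygen bond breaks and a carbon-carbon double bond becomes a single bond; the steps of its class, steps that start from two molecules, taken from a public data set and computed anew, all share this pattern of bonds between the same elements. For the class it counts which bonds change and which of them share an atom, nothing else in the molecules; no member has more than 10 non-hydrogen atoms.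

The molecule `C/[CH:1]=[CH:3]\N` is an enamine on a three-carbon chain, and `[H]/N=[CH:4]/[O:9]C` is methyl formimidate, whose C4 is its only carbon outside the methyl group. The C4-O9 bond breaks. C4 joins the enamine at C3, the carbon with the amino group, and C4-C3 is the new carbon-carbon bond. O9 goes to the other alkene carbon, where O9-C1 forms, and the C3-C1 double bond drops to a single bond. At the saddle point the reacting atoms form a ring of four atoms: C1, C3, C4 and O9. New in the product `[H]/N=[CH:4]/[CH:3](N)[CH:1](C)[O:9]C`: the imine carbon C4 now bears C3 where it bore O9, C3 bears C4 beside its amino group, and C1 bears the methoxy oxygen beside its methyl group.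

The geometries come from B3LYP-D3(BJ)/def2-SVP; the barriers, electronic energies in the gas phase, count from the separated molecules. This step's barrier reads 71.3 kcal/mol at B3LYP/def2-SVP and 65.3 kcal/mol at B3LYP-D3(BJ)/def2-SVP, a move by -6.0 kcal/mol. The 179 steps of its class computed alike show -6.4 kcal/mol in the median for that change, eight of ten between -8.1 kcal/mol and -5.2 kcal/mol: this step lies inside that span. What carries over to a next step computed alike is the barrier at B3LYP/def2-SVP plus the class's median, with an allowance of 1.7 kcal/mol, as an estimate of the barrier at B3LYP-D3(BJ)/def2-SVP: in the class itself that held for eight of ten or more of the steps. Two distances for this step: 6.0 kcal/mol between its barriers at B3LYP/def2-SVP and at B3LYP-D3(BJ)/def2-SVP as they stand, 0.4 kcal/mol once the median is added (64.9 kcal/mol): the latter is within the allowance. This step belongs to the 179 steps counted.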